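Which bonds do you have to make and break in `C=[C:6](/[N:2]=[CH:9]/N)[O:3]O>>C=[C:6]=[N:2][C@H:9](N)[O:3]O`? You make C9-O3 and you break C6-O3. This step is classed by the bonds that change in it: a carbon-oxygen bond forms, a carbon-oxygen bond breaks, a carbon-nitrogen single bond becomes a double bond and a carbon-nitrogen double bond becomes a single bond; the other members are steps that start from one molecule, taken from a public data set and computed anew, that share this pattern. For the class it counts which bonds change and which of them share an atom, nothing else in the molecule; no member has more than 9 non-hydrogen atoms.

What are you looking at on the left? One open-chain molecule with seven non-hydrogen atoms, and you start reading it at C6. C6 carries a methylene end through a double bond, N2 through a single bond, and O3, the inner oxygen of a hydroperoxy group. N2 is double-bonded to C9, and C9 carries one hydrogen and an amino group. Where does O3 go? It passes from C6 to C9, the other neighbour of N2. The carbon-nitrogen bonds change as well: C9-N2 drops to a single bond and C6-N2 rises to a double bond. What is new in the product? C6 now has two double bonds, one to the methylene carbon and one to N2, and it bears no oxygen. C9 is now a saturated carbon with four different substituents: hydrogen, the amino group, N2 and the hydroperoxy group through O3, and the drawing gives it a defined configuration. At the saddle point, the reacting atoms C6, N2, C9 and O3 form a ring of four atoms.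

The two barriers told here count from the minimum at the reactant end of the path; in this class one molecule passes through the saddle point; all at B3LYP-D3(BJ)/def2-SVP in the gas phase, the geometries and harmonic frequencies too. A barrier with zero-point energy is the electronic barrier plus the change in the energy that vibrations retain at absolute zero. A correction of -1.3 kcal/mol leads from this step's barrier of 51.2 kcal/mol in electronic energy to 49.9 kcal/mol with zero-point energy. 66 steps counted for the class: a median correction of -2.2 kcal/mol, four in five between -2.8 kcal/mol and -1.3 kcal/mol; this step's correction lies at the upper end of that range. For a further step of the class: its electronic barrier less 2.2 kcal/mol, margin 0.9 kcal/mol: enough in at least four of five counted steps. Tried on this step: 51.2 kcal/mol with 2.2 kcal/mol taken off comes to 49.0 kcal/mol; the calculation gives 49.9 kcal/mol: 0.9 kcal/mol off, inside the margin.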